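A: The forecaster had the structures, the bonds that change, the level and the medium, and it saw no number of the calculation. The step as drawn is `C[C:7]([O:1][C@@H:6](c1ccc([N+](=O)[O-])cc1)[CH:3]=[CH2:5])=[CH2:4]>>C[C:7](=[O:1])[CH2:4][CH2:5]/[CH:3]=[CH:6]/c1ccc([N+](=O)[O-])cc1`.

B: What can anyone read off that drawing?

A: O1 links C7 to C6. C7 carries a methyl group and the methylene end C4, and C6 carries the nitrophenyl ring and the vinyl group made of C3 and C5. C4-C5 forms and O1-C6 breaks, so the ring of six atoms runs O1, C7, C4, C5, C3, C6. C7-O1 rises to a double bond and C6-C3 rises to a double bond, while C4-C7 drops to a single bond and C3-C5 drops to a single bond.

A: The step drawn here, read from left to right, is a Claisen-type [3,3]-sigmatropic rearrangement of an allyl vinyl or allyl aryl ether, sulfide or amine.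

B: What did the forecaster make of those structures?

A: The forecaster reasoned that the boat arrangement would carry a penalty against a chair. It reasoned that the methyl group on C7 would help a little, and it expected more help from the aryl group on C6.

B: Help of what kind?

A: The forecaster pictured C6 taking on partial positive and radical-like character in the stretching bond. The ring should also conjugate with the alkene forming between C3 and C6. The nitro group should blunt that stabilisation a little, and the forecaster judged that the picture would stay the same. The forecaster concluded that O1-C6 would be strongly stretched at the saddle point, and it expected C4-C5 to be still long there. It expected the transition state to be early on the path. It guessed the barrier by putting the boat penalty on a chair value and setting the aryl and methyl help against that.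

B: Start with the geometry. What happens at the new bond?

A: The path closes with C4-C5 at 1.53 Å at the product end of the path, and the saddle point has C4-C5 at 2.60 Å at the transition state. The forecast of 2.35 Å for C4-C5 was 0.25 Å too short.

B: And the bond that breaks?

A: The optimised structures give O1-C6 at 1.42 Å at the reactant end of the path and O1-C6 at 1.97 Å at the transition state. The forecast of 2.00 Å for O1-C6 was 0.03 Å too long, which counts as a hit.

B: How far along is the saddle point, then?

A: Bond orders are Wiberg bond orders in the IAO basis and charges are IAO charges, at B3LYP-D3(BJ)/def2-SVP. On the side of C7 the saddle point has a C7-O1 bond order of 1.34 at the transition state and a C4-C7 bond order of 1.54. On the side of C3 stand a C6-C3 bond order of 1.30 and a C3-C5 bond order of 1.64. The two bonds named in the drawing show a C4-C5 bond order of 0.21 and an O1-C6 bond order of 0.39. C4-C5 stands at 21% of its change in bond order, and O1-C6 stands at 58% of its change in bond order. On average the two forming and breaking bonds stand at 40% of their change in bond order. The blind forecast that the transition state would be early holds: this is an early transition state.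

B: Does the path stop anywhere on its way?

A: The path runs in one stage.

B: Then the energies. What convention do they follow?

A: The level is ωB97M-V/def2-TZVP//B3LYP-D3(BJ)/def2-SVP in the gas phase, the energies are given in electronic energy and a barrier is counted from the minimum at the reactant end of the path, unless something else is named. The step as a whole comes out with a reaction energy that comes to -23.2 kcal/mol in electronic energy between the minima at the two ends of the path at ωB97M-V/def2-TZVP//B3LYP-D3(BJ)/def2-SVP in the gas phase.

B: And the climb to the saddle point, across the functionals?

A: With the saddle point and the minima on both sides kept as optimised at B3LYP-D3(BJ)/def2-SVP, the barrier in electronic energy above the minimum at the reactant end of the path in the gas phase comes to 25.3 kcal/mol at B3LYP-D3(BJ)/def2-SVP, 33.5 kcal/mol at M06-2X/6-311+G(d,p), 34.8 kcal/mol at M06-2X/6-31G(d), 31.3 kcal/mol at ωB97X-D/6-311+G(d,p) and 32.9 kcal/mol at ωB97M-V/def2-TZVP. The blind forecast of 31.0 kcal/mol for the barrier in electronic energy above the minimum at the reactant end of the path at ωB97M-V/def2-TZVP//B3LYP-D3(BJ)/def2-SVP in the gas phase was 1.9 kcal/mol too low, which counts as a hit.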